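Bonds to make and break, taken from the drawn step: `c1ccc(Cc2cn[c:8]([N:4]=[N+:1]=[N-:9])[n:6]c2)cc1>>c1ccc(Cc2cn[c:8]3[n:4][n:1][n:9][n:6]3c2)cc1`. As drawn, from left to right, this step is an azide-tetrazole ring closure.

One bond has to be made, N6-N9, and no link between atoms is cut as drawn. On the left stands a pyrimidine, a six-membered ring with two nitrogens, one of them N6. The ring carbon C8 sits between those two nitrogens and carries the azido group, a chain of three nitrogens running N4, N1, N9, with N4 on C8. N1 bears the formal plus charge and N9 the formal minus charge. N9, at the open end of the chain, is bonded to N1 alone. N6 has two ring neighbours, C8 and a carbon bearing hydrogen. Across the ring from C8, another ring carbon carries the benzyl group, a methylene linking the pyrimidine to a phenyl ring.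

On the right stands a neutral fused bicycle with no formal charges. N9 is now bonded to N6, which closes a five-membered ring of C8, N4, N1, N9 and N6: four nitrogens and one carbon, a tetrazole. That ring shares C8 and N6 with the six-membered ring. N6 now has three ring neighbours, C8, N9 and the carbon bearing hydrogen, and belongs to both rings. C8-N4 and N1-N9 are both edges of the new ring.

The geometries come from B3LYP-D3(BJ)/def2-SVP and stay the same at both levels; a reaction energy is the difference between the reactant and the product, each at its lowest located minimum; the comparison is of electronic energies in the gas phase. At B3LYP/def2-SVP this step's reaction energy is 6.1 kcal/mol; at B3LYP-D3(BJ)/def2-SVP it is 5.3 kcal/mol; the shift is -0.8 kcal/mol. In this class, with 401 steps counted, shifts run from -1.2 kcal/mol to -0.3 kcal/mol in eight cases of ten, with a median of -0.8 kcal/mol; this step, one of those counted, lies inside that span. As to a further step of the class, the estimate of the reaction energy at B3LYP-D3(BJ)/def2-SVP is the value at B3LYP/def2-SVP less 0.8 kcal/mol, with a margin of 0.5 kcal/mol, that span's farthest reach from its median; it is the shift's spread that the margin measures: how near either level comes to the true value is another matter. Worked on this step, 6.1 kcal/mol less 0.8 kcal/mol makes 5.3 kcal/mol: the value at B3LYP-D3(BJ)/def2-SVP, to the tenth.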